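In `c1ccc([C:9]2=[CH:4][C@H:8]([SiH3:2])[CH:6]=[CH:3]2)cc1>>c1ccc([C:9]2=[CH:3][C@@H:6]([SiH3:2])[CH:8]=[CH:4]2)cc1` one bond has to be made, Si2-C6, and one has to be broken, Si2-C8. Five carbons form the ring: C9, C4, C8, C6 and C3. The silyl group is bonded to C8 on the left side and to C6 on the right side, and each of these two carbons is a direct neighbour of the other. On either side, the ring carbon that holds the silyl group also holds one hydrogen. The phenyl group stays on C9.

What happens to the rest of the ring? Reading the two drawings side by side, C8-C4 rises to a double bond and C3-C9 rises to a double bond. C6-C3 drops to a single bond, and C9-C4 drops to a single bond. As drawn, from left to right, this step is a [1,5]-sigmatropic shift of a silyl group around a cyclopentadiene ring. The two sides of this step are mirror images of one molecule, which a drawing without stereo marks does not show: the step is degenerate.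

Where do the structures come from? The saddle point and the minima on both sides were optimised at B3LYP-D3(BJ)/def2-SVP. M06-2X/6-31G(d) and ωB97X-D/def2-SVP enter as single points on those structures. A barrier belongs to the level that gives it.

What does each change of level do to the barrier of this step? For this step, read every energy as electronic energy at B3LYP-D3(BJ)/def2-SVP in the gas phase unless the sentence names something else, and every barrier as measured from the reactant at its lowest located minimum. Take M06-2X/6-31G(d) first. Set against B3LYP-D3(BJ)/def2-SVP, M06-2X/6-31G(d)//B3LYP-D3(BJ)/def2-SVP lowers the barrier, counted from the reactant at its lowest located minimum, by 2.1 kcal/mol, both in electronic energy in the gas phase. Then comes ωB97X-D/def2-SVP. Set against B3LYP-D3(BJ)/def2-SVP, ωB97X-D/def2-SVP//B3LYP-D3(BJ)/def2-SVP moves the barrier, counted from the reactant at its lowest located minimum, by 0.1 kcal/mol, which counts as about the same, both in electronic energy in the gas phase.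

With the shifts settled, how high is the saddle point itself? In the calculation, one set of structures, the saddle point and the minima on both sides as optimised at B3LYP-D3(BJ)/def2-SVP, gives a barrier in electronic energy above the reactant at its lowest located minimum in the gas phase of 14.4 kcal/mol at B3LYP-D3(BJ)/def2-SVP, 12.3 kcal/mol at M06-2X/6-31G(d) and 14.3 kcal/mol at ωB97X-D/def2-SVP.

What energy separates the two ends of the step? The calculation finds a 0.0 kcal/mol reaction energy between the reactant and the product, each at its lowest located minimum, in electronic energy at B3LYP-D3(BJ)/def2-SVP in the gas phase. Beside it stand a 0.0 kcal/mol reaction energy between the reactant and the product, each at its lowest located minimum, in electronic energy at M06-2X/6-31G(d)//B3LYP-D3(BJ)/def2-SVP in the gas phase and a 0.0 kcal/mol reaction energy between the reactant and the product, each at its lowest located minimum, in electronic energy at ωB97X-D/def2-SVP//B3LYP-D3(BJ)/def2-SVP in the gas phase.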